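`CC(C)(C)[N:7]=[N+:6]=[N-:1].C[C:8]#[C:5]Br>>CC(C)(C)[n:7]1[n:6][n:1][c:8](C)[c:5]1Br`

`COc1ccccc1[N:7]=[N+:6]=[N-:1].C[C:8]#[C:5]Br>>COc1ccccc1-[n:7]1[n:6][n:1][c:8](C)[c:5]1Br`

Read from left to right, both reactions drawn here are of one class: each is a 1,3-dipolar cycloaddition of an azide to an alkyne.

Both reactions share one partner, an alkyne whose triple bond joins C5 and C8; C5 carries a bromine atom and C8 a methyl group. Both also share the azide unit, a chain of three nitrogen atoms in the order N7, N6, N1, drawn with a formal positive charge on N6 and a formal negative charge on N1. N7 is the end of the chain that carries a substituent, and N1 is the free terminal atom. In each reaction two bonds form, N7-C5 and N1-C8, and no bond breaks as drawn. The atoms N7, N6, N1, C8 and C5 thereby close a five-membered ring. The one group that is changed sits directly on N7, an atom that receives a new bond. In the tert-butyl member, N7 is bonded to a quaternary carbon carrying three methyl groups. In the 2-methoxyphenyl member, N7 is bonded to a carbon of a benzene ring, and the ring carbon next to that one carries a methoxy group. Each product is a triazole with three adjacent ring nitrogen atoms: the varied group stands on N7, the bromine atom on its ring neighbour C5, and the methyl group on C8, the ring neighbour of N1.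

The barriers are given at B3LYP-D3(BJ)/def2-SVP, in the gas phase, all of them; both kinds of energy rest on the geometries computed at B3LYP-D3(BJ)/def2-SVP, and the harmonic frequencies are computed there too; no lower barrier is named where the two lie within 1.0 kcal/mol; both members' barriers are counted from the separated molecules; for the free energies every molecule counts as an ideal gas at 1 atm and 298.15 K; at the saddle point the two molecules move as one: of two molecules' translation and rotation only one molecule's is left, and the free energy counts that loss where the electronic energy does not. In electronic energy, the tert-butyl member has a barrier of 16.3 kcal/mol and the 2-methoxyphenyl member one of 14.7 kcal/mol: the two lie 1.6 kcal/mol apart, and the 2-methoxyphenyl member has the lower barrier. In free energy the barrier is 28.5 kcal/mol for the tert-butyl member and 26.9 kcal/mol for the 2-methoxyphenyl member; the gap is 1.6 kcal/mol, and the lower barrier is the 2-methoxyphenyl member's. Between electronic energy and free energy the two barriers move by +12.2 kcal/mol (the tert-butyl member) and +12.2 kcal/mol (the 2-methoxyphenyl member): taken as the 2-methoxyphenyl member's barrier less the tert-butyl member's, the gap is -1.6 kcal/mol before the change and after, the same to the tenth. For the 420 pairs counted in this class, which 327 reactions make up, by size, the median move is 12.5 kcal/mol for a barrier and 0.5 kcal/mol for a gap, and eight gaps of ten move by 1.0 kcal/mol or less; of the 226 pairs whose gap is called in electronic energy, the order in free energy is the same in 165, the reverse in 3 and too close to call in 58; this pair is one of those counted. When a further pair of the class is taken up, the gap in electronic energy carries over to free energy as it is, within 1.0 kcal/mol in eight cases of ten; against a gap's 0.5 kcal/mol, a barrier's own median move is 12.5 kcal/mol: twice as much or more; what is counted is what the change of the kind of energy does to a pair's gap, not the error of the harmonic treatment. The gap of this pair moves by 0.0 kcal/mol, which lies within the 1.0 kcal/mol that covers eight cases of ten; the order of the two holds, with the 2-methoxyphenyl member the lower in electronic energy as in free energy.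

How often such an estimate holds was counted on some computed cases of the class; for further cases it may hold less often.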